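`Fc1ccccc1[C:5]#[N+:4][S-:1].C[Se][CH:3]=[CH2:9]`

The structures as drawn place two groups at the reacting atoms: a phenyl ring with fluorine on its ortho carbon stands on C5, and a methylselanyl group stands on C3. The reaction as drawn is `Fc1ccccc1[C:5]#[N+:4][S-:1].C[Se][CH:3]=[CH2:9]>>C[Se][C@H:3]1[C:5](c2ccccc2F)=[N:4][S:1][CH2:9]1`. The step drawn here, read from left to right, is a 1,3-dipolar cycloaddition of a nitrile sulfide to an alkene.

In the nitrile sulfide, a chain runs from C5 through N4 to S1. C5 and N4 are joined by a triple bond as drawn. N4 carries a formal positive charge, and S1, at the end of the chain, carries a formal negative charge and bears no substituent. C5 bears the aryl ring and no hydrogen. The alkene has its double bond between C3 and C9. C3 bears one hydrogen and the selenium atom, whose other substituent is a methyl group. C9 is a methylene end with two hydrogens.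

Two bonds form in this step. C5-C3 joins the aryl-bearing carbon of the nitrile sulfide to the selenium-bearing carbon of the alkene, and S1-C9 joins the sulfur end to the methylene end. C5-N4 drops from a triple to a double bond, and C3-C9 drops to a single bond. The product has a new five-membered ring, in which sulfur and nitrogen are neighbours and both formal charges are gone. C5 now bears the aryl ring and a double bond to nitrogen, and C3 is a stereocentre bearing hydrogen and the methylselanyl group.

Geometries from B3LYP-D3(BJ)/def2-SVP; on them electronic energies in the gas phase, barriers from the separated molecules. 11.6 kcal/mol at M06-2X/def2-TZVP, 9.4 kcal/mol at ωB97M-V/def2-TZVP: this step's barrier moves by -2.2 kcal/mol between the two. That move has a median of -1.4 kcal/mol in its class (453 steps computed alike) and runs from -2.0 kcal/mol to -0.9 kcal/mol in eight of ten: this step lies under the lower end of that span. In eight of ten or more of these steps the class's median, added to the barrier at M06-2X/def2-TZVP, gave the barrier at ωB97M-V/def2-TZVP to within 0.6 kcal/mol: on a next step of the class computed alike allow for that much. Tried on this step: 10.2 kcal/mol expected, 9.4 kcal/mol found at ωB97M-V/def2-TZVP: off by 0.8 kcal/mol, outside the allowance.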